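Which number is the barrier of this step, when one saddle point can be quoted in so many ways?

Begin with the drawing, `ClC(Cl)(Cl)[C:9]([O:7][C@H:1](C1OCCO1)[CH:8]=[CH2:6])=[NH:2]>>ClC(Cl)(Cl)[C:9](=[O:7])[NH:2][CH2:6]/[CH:8]=[CH:1]/C1OCCO1`, and with what sits on the reacting atoms. C9 carries the trichloromethyl group and is bonded to O7 and to the imine nitrogen N2. O7 is bonded to C1, which bears a hydrogen and a dioxolane ring and is joined to C8. C8 holds a double bond to the methylene end C6. Reading across the arrow, N2-C6 forms and O7-C1 breaks. C9-O7 rises to a double bond and N2-C9 drops to a single bond. C8-C6 drops to a single bond and C1-C8 rises to a double bond. The reacting atoms form a ring of six atoms at the transition state, and its shape is a chair.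

As drawn, from left to right, this step is a [3,3]-sigmatropic rearrangement of an allylic imidate to an amide (the Overman type).

The forecaster pictured a thermal concerted rearrangement, and it guessed the height of the barrier from that type of reaction. It reasoned that the step should be clearly exothermic, owing to the change from imidate to amide and the gain in alkene substitution.

Let us take the quoted values one at a time, beginning with the plainest kind of energy. For what follows, here the level is ωB97M-V/def2-TZVP//B3LYP-D3(BJ)/def2-SVP in the gas phase, energies are told in electronic energy and a barrier is measured from the reactant at its lowest located minimum, save where something else is named. The calculation finds a barrier that comes to 35.8 kcal/mol above the reactant at its lowest located minimum, in electronic energy at ωB97M-V/def2-TZVP//B3LYP-D3(BJ)/def2-SVP in the gas phase. The blind forecast of 28.0 kcal/mol for the barrier in electronic energy above the reactant at its lowest located minimum at ωB97M-V/def2-TZVP//B3LYP-D3(BJ)/def2-SVP in the gas phase came out 7.8 kcal/mol too low.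

Now walk along the kinds of energy. The first stop is a barrier that comes to 34.7 kcal/mol above the reactant at its lowest located minimum, in electronic energy with zero-point energy at ωB97M-V/def2-TZVP//B3LYP-D3(BJ)/def2-SVP in the gas phase. The second stop is a barrier that comes to 34.2 kcal/mol above the reactant at its lowest located minimum, in enthalpy at ωB97M-V/def2-TZVP//B3LYP-D3(BJ)/def2-SVP in the gas phase. The third is a barrier that comes to 36.1 kcal/mol above the reactant at its lowest located minimum, in free energy (harmonic, 1 atm) at ωB97M-V/def2-TZVP//B3LYP-D3(BJ)/def2-SVP in the gas phase.

The treatment of low modes after Grimme places each vibration's entropy between that of a harmonic oscillator and that of a free rotor, closer to the rotor the softer the vibration, while zero-point energy and enthalpy stay harmonic. With that treatment we reach a barrier that comes to 35.4 kcal/mol above the reactant at its lowest located minimum, in free energy (low modes after Grimme, 1 atm) at ωB97M-V/def2-TZVP//B3LYP-D3(BJ)/def2-SVP in the gas phase. A change of standard state brings a barrier that comes to 36.1 kcal/mol above the reactant at its lowest located minimum, in free energy (harmonic, 1 M) at ωB97M-V/def2-TZVP//B3LYP-D3(BJ)/def2-SVP in the gas phase. The Grimme treatment under that standard state brings a barrier that comes to 35.4 kcal/mol above the reactant at its lowest located minimum, in free energy (low modes after Grimme, 1 M) at ωB97M-V/def2-TZVP//B3LYP-D3(BJ)/def2-SVP in the gas phase.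

Now keep the geometries and change the level of theory. The barrier in electronic energy above the reactant at its lowest located minimum in the gas phase, always with the saddle point and the minima on both sides as optimised at B3LYP-D3(BJ)/def2-SVP, comes to 29.8 kcal/mol at B3LYP-D3(BJ)/def2-SVP, 37.1 kcal/mol at M06-2X/6-31G(d), 37.2 kcal/mol at M06-2X/def2-TZVP, 36.8 kcal/mol at ωB97X-D/def2-SVP and 35.8 kcal/mol at ωB97M-V/def2-TZVP. Set against the geometry's own level, from B3LYP-D3(BJ)/def2-SVP to M06-2X/6-31G(d)//B3LYP-D3(BJ)/def2-SVP the barrier, counted from the reactant at its lowest located minimum, rises by 7.3 kcal/mol; both barriers are in electronic energy in the gas phase. Then from B3LYP-D3(BJ)/def2-SVP to M06-2X/def2-TZVP//B3LYP-D3(BJ)/def2-SVP the barrier, counted from the reactant at its lowest located minimum, rises by 7.4 kcal/mol; both barriers are in electronic energy in the gas phase. And from B3LYP-D3(BJ)/def2-SVP to ωB97X-D/def2-SVP//B3LYP-D3(BJ)/def2-SVP the barrier, counted from the reactant at its lowest located minimum, rises by 7.0 kcal/mol; both barriers are in electronic energy in the gas phase.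

Finally, look at where the step leads. The path ends with a reaction energy that comes to -15.8 kcal/mol between the minima at the two ends of the path, in electronic energy at ωB97M-V/def2-TZVP//B3LYP-D3(BJ)/def2-SVP in the gas phase. The two species show a reaction energy that comes to -15.8 kcal/mol between the reactant and the product, each at its lowest located minimum, in electronic energy at ωB97M-V/def2-TZVP//B3LYP-D3(BJ)/def2-SVP in the gas phase. The level of the geometries has a reaction energy that comes to -17.8 kcal/mol between the minima at the two ends of the path, in electronic energy at B3LYP-D3(BJ)/def2-SVP in the gas phase. The blind forecast of -20.0 kcal/mol for the reaction energy in electronic energy between the reactant and the product, each at its lowest located minimum at ωB97M-V/def2-TZVP//B3LYP-D3(BJ)/def2-SVP in the gas phase came out 4.2 kcal/mol too low.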